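`O=[C:9](O)[C:3](=[C:1](O)O)[NH2:5]`

Bonds to make and break here: C1-C9 and C9-C3, in the reaction `O=[C:9](O)[C:3](=[C:1](O)O)[NH2:5]>>O=[C:9](O)[C:1](O)(O)[C-:3]=[NH2+:5]`. The steps of one class all share one pattern of changing bonds between the same elements; in this step a carbon-carbon bond forms, a carbon-carbon bond breaks, a carbon-nitrogen single bond becomes a double bond and a carbon-carbon double bond becomes a single bond; the members are steps that start from one molecule, taken from a public data set and computed anew. Membership goes by the changing bonds and by which of them share an atom, not by what else the molecule bears; the largest member has 10 non-hydrogen atoms.

The reactant is a single molecule with no ring and no formal charge. Its core is the carbon-carbon double bond C1-C3. C1 bears two hydroxyl groups. C3 bears an amino group through N5 and a carboxylic acid group through C9, and C9 itself carries one doubly bonded oxygen and one hydroxyl group. C9 is the atom that changes partner: C9-C3 breaks and C1-C9 forms in the same step. C1-C3 drops to a single bond, and C3-N5 rises to a double bond. At the saddle point C1, C3 and C9 make up a ring of three reacting atoms, and N5 lies outside it.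

In the product, C1 is a saturated carbon bearing the carboxylic acid group, two hydroxyl groups and C3. C3 has two neighbours, C1 and N5, has no hydrogen, and is drawn with a formal negative charge. N5, with two hydrogens and its double bond to C3, is drawn with a formal positive charge.

In this class one molecule passes through the saddle point; level, geometries and harmonic frequencies: B3LYP-D3(BJ)/def2-SVP; an ideal gas, 298.15 K, 1 atm; barriers count from the minimum at the reactant end of the path. Zero-point energy, thermal enthalpy and entropy all change on the way up; the first two changes, and minus the temperature times the third, make the electronic barrier a free energy of activation. This step has an electronic barrier of 66.7 kcal/mol; in free energy it stands at 65.1 kcal/mol: a correction of -1.6 kcal/mol. Over 110 counted steps of the class: a median correction of -1.6 kcal/mol, -2.5 kcal/mol to -0.8 kcal/mol for four in five; this step's correction lies inside that range. The rule to carry over: electronic barrier less 1.6 kcal/mol gives the barrier in free energy, within 0.9 kcal/mol for at least four in five counted steps. Here: 65.1 kcal/mol with the median correction, 65.1 kcal/mol by the calculation: 0.0 kcal/mol apart, inside the margin.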